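I start with what is drawn. Here is the step: `COC(=O)[C@H]1C[N:5]([Si:3](C)(C)C)[C:4]1=[O:1]>>COC(=O)[C@H]1C[N:5]=[C:4]1[O:1][Si:3](C)(C)C`

On the left, N5 carries Si3, and three methyl groups sit on Si3. N5 is also bonded to C4, and C4 carries O1 as a carbonyl oxygen. The ester group stands on the ring carbon next to C4. The ring on the left has four atoms. On the right, Si3 sits on O1, and N5 and C4 are joined by a double bond. So I can commit to the bond changes. Si3-O1 forms and Si3-N5 breaks. N5-C4 rises to a double bond, and C4-O1 drops to a single bond.

As drawn, from left to right, this step is a 1,3-shift of a silyl group from nitrogen to oxygen.

Now for what one would expect from these structures. The forecaster pictured silicon between N5 and O1 with partial bonds to both. It reasoned that silicon would readily expand its coordination. It reasoned that Si3-O1 would develop before Si3-N5 weakened. It expected both changes to pass through one saddle with no intermediate. The forecaster argued that the step would be clearly uphill because the carbon-nitrogen double bond would be forced into a small ring. It concluded that the transition state would be late. It expected the barrier to exceed the reaction energy and to include the cost of bending the silyl group across from N5 to O1. It guessed a figure for that barrier.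

I follow the path from the reactant end now. Energies are given in electronic energy at B3LYP-D3(BJ)/def2-SVP in the gas phase, unless something else is named, and a barrier is counted from the minimum at the reactant end of the path. The bond orders are of Wiberg's kind, in the IAO basis.

I keep my eye on Si3 and its two partners, O1 and N5: at 48% of the stretch of the path in which the bonds change the electronic energy at B3LYP-D3(BJ)/def2-SVP in the gas phase is 40.1 kcal/mol above the minimum at the reactant end of the path, with Si3-O1 at 2.12 Å (bond order 0.34), Si3-N5 at 2.14 Å (0.41).

Where does the transition state lie? The transition state comes at 48% of the stretch of the path in which the bonds change. The blind forecast that the transition state would be late does not hold: judged by how far the bond changes have come, the transition state is central.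

How high is the top of the climb? The calculation gives a barrier of 40.1 kcal/mol in electronic energy above the minimum at the reactant end of the path at B3LYP-D3(BJ)/def2-SVP in the gas phase. Beside it stands a barrier of 36.5 kcal/mol in electronic energy above the minimum at the reactant end of the path at ωB97M-V/def2-TZVP//B3LYP-D3(BJ)/def2-SVP in the gas phase. The blind forecast of 36.0 kcal/mol for the barrier in electronic energy above the minimum at the reactant end of the path at B3LYP-D3(BJ)/def2-SVP in the gas phase was 4.1 kcal/mol too low.

Do the two silicon bonds change together or one after the other? The blind forecast that Si3-O1 would change before Si3-N5 along the path does not hold: along the path Si3-O1 and Si3-N5 change together. Si3-O1 is half changed at 48% of the stretch of the path in which the bonds change, and Si3-N5 is half changed at 50% of that stretch.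

For the course of the whole path, the blind forecast that the path would run in one stage holds: the path runs in one stage.

Then I return to Si3-O1 and Si3-N5: at 76% of the stretch of the path in which the bonds change the electronic energy at B3LYP-D3(BJ)/def2-SVP in the gas phase is 31.8 kcal/mol above the minimum at the reactant end of the path, with Si3-O1 at 1.86 Å (bond order 0.56), Si3-N5 at 2.44 Å (0.16).

The point at 76% of that stretch is not the path's end: its energy stands 18.5 kcal/mol above the minimum at the product end of the path. The step carries a reaction energy of 13.3 kcal/mol in electronic energy between the minima at the two ends of the path at B3LYP-D3(BJ)/def2-SVP in the gas phase.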